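As drawn, `COC(OC)/[N:1]=[C:9](\C)[O:3][c:6]1ccccc1>>COC(OC)[N:1]([C:9](C)=[O:3])[c:6]1ccccc1` carries a phenyl ring on O3, a methyl group on C9 and a dimethoxymethyl group on N1. The step drawn here, read from left to right, is a Chapman rearrangement. The molecule on the left is an imidate: N1 and C9 share a double bond, and O3 bridges C9 and the ring carbon C6. The drawing of this side fixes a configuration at that double bond; the right side has no such element between N1 and C9. The molecule on the right is a tertiary amide, an acetamide whose nitrogen N1 bears the phenyl ring and the dimethoxymethyl group. Each side is one uncharged molecule, and the two have the same composition. The reacting ring carbon C6 belongs to an unsubstituted phenyl ring, with no group on its other five carbons. One new bond stands on the product side: C6-N1, which joins that ring carbon to the nitrogen. One bond is lost: C6-O3, which holds the ring to the oxygen on the left. C9-N1 drops to a single bond, and O3-C9 rises to a double bond, which makes C9 the carbonyl carbon of the amide. O3 has two bonded partners on the left and one on the right, as the carbonyl oxygen; N1 has two on the left and three on the right. Energies, geometries and harmonic frequencies alike come from B3LYP-D3(BJ)/def2-SVP, gas phase; a reaction energy here is the product side's energy less the reactant side's, taken between the reactant and the product, each at its lowest located minimum; the class is one in which one molecule becomes another; free energies are for ideal gases at 298.15 K, each species at 1 atm. The correction of this step is +0.6 kcal/mol: its reaction energy is -21.4 kcal/mol in electronic energy and -20.8 kcal/mol in free energy. The entropy term alone comes to +0.2 kcal/mol: as many molecules leave as entered, and what changes is mostly vibration; beside the entropy term stands +0.4 kcal/mol of zero-point energy and thermal enthalpy. Whatever the class, over 14,077 computed steps in which one molecule becomes another, the largest with 26 non-hydrogen atoms, the median correction is 0.0 kcal/mol, four in five from -1.7 kcal/mol to +2.8 kcal/mol; so a step of no known class is estimated by its electronic reaction energy unchanged, with 2.8 kcal/mol as the margin. Counting this class alone, 151 steps give a median correction of +1.0 kcal/mol, four in five between +0.4 kcal/mol and +1.9 kcal/mol; this step lies inside that range. To estimate the reaction energy in free energy of a further step of this class, add 1.0 kcal/mol to its electronic reaction energy and allow 0.9 kcal/mol, that range's farthest reach from its median; the margins told here describe the correction's spread, not the reaction energy's accuracy. Worked on this step, the rule by the count of molecules keeps -21.4 kcal/mol; computed: -20.8 kcal/mol; 0.6 kcal/mol apart, inside the count's margin of 2.8 kcal/mol. The class's rule on this step: -21.4 kcal/mol plus 1.0 kcal/mol gives -20.4 kcal/mol, 0.4 kcal/mol from the computed -20.8 kcal/mol, inside the class's margin of 0.9 kcal/mol; on this step the class's rule is the closer of the two.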